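`[CH:5]#[N+:3][S-:1].C[C:9](C)=[CH:7]c1cccnc1>>C[C:9]1(C)[CH:5]=[N:3][S:1][C@@H:7]1c1cccnc1`

`[CH:5]#[N+:3][S-:1].C[C:9](C)=[CH:7]CC#N>>C[C:9]1(C)[CH:5]=[N:3][S:1][C@@H:7]1CC#N`

Each of the two reactions drawn here, read from left to right, is a 1,3-dipolar cycloaddition of a nitrile sulfide to an alkene.

What stays the same in both reactions is one reactant, the nitrile sulfide: a chain of three atoms, S1 on N3 on C5, with a hydrogen on C5, a triple bond between N3 and C5, a formal plus charge on N3 and a formal minus charge on S1. The other reactant is in each case an alkene with a double bond between C9 and C7. C9 carries two methyl groups; C7 carries one hydrogen and one other group. In the 3-pyridyl member and the cyanomethyl member alike, two bonds form: C5-C9 joins the carbon of the nitrile sulfide to the dimethyl carbon of the alkene, and S1-C7 joins the sulfur to the other alkene carbon. No bond breaks as drawn. C5-N3 drops to a double bond and C9-C7 drops to a single bond. The one group that is changed stands on C7. In the 3-pyridyl member it is a pyridine ring, joined to C7 through a ring carbon one carbon away from the ring nitrogen. In the cyanomethyl member it is a methylene carbon bearing a cyano group. Either way the group sits directly on a reacting atom, one that gains a bond. Each product is a five-membered ring of one sulfur, one nitrogen and three carbons.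

The kind of energy and the medium stay the same throughout: electronic energy, in the gas phase; for either member a barrier is the height above the separated molecules; which barrier is the lower is said only for gaps over 1.0 kcal/mol; one set of geometries, from B3LYP-D3(BJ)/def2-SVP, serves both levels. At B3LYP-D3(BJ)/def2-SVP one finds a barrier of 6.2 kcal/mol for the 3-pyridyl member and of 5.8 kcal/mol for the cyanomethyl member: 0.4 kcal/mol apart, and so too close to call. The barriers at ωB97M-V/def2-TZVP are 12.0 kcal/mol for the 3-pyridyl member and 10.6 kcal/mol for the cyanomethyl member; the gap is 1.4 kcal/mol, and the lower barrier is the cyanomethyl member's. Set against B3LYP-D3(BJ)/def2-SVP, ωB97M-V/def2-TZVP moves the 3-pyridyl member's barrier by +5.8 kcal/mol and the cyanomethyl member's by +4.8 kcal/mol: the gap (the cyanomethyl member's barrier less the 3-pyridyl member's) goes from -0.4 kcal/mol to -1.4 kcal/mol and so moves by 1.0 kcal/mol. Over 522 counted pairs, made of 364 reactions of this class, by size, the median move is 5.1 kcal/mol for a barrier and 0.4 kcal/mol for a gap, and eight gaps of ten move by 0.8 kcal/mol or less; of the 284 pairs whose gap is called at B3LYP-D3(BJ)/def2-SVP, the order at ωB97M-V/def2-TZVP is the same in 243, the reverse in none and too close to call in 41; this pair is one of those counted. If a further pair of this class is in question, the estimate of the gap at ωB97M-V/def2-TZVP is the gap at B3LYP-D3(BJ)/def2-SVP, to within 0.8 kcal/mol in eight cases of ten; a single barrier is another matter: its median move, 5.1 kcal/mol, is at least twice the gap's, 0.4 kcal/mol; these numbers leave aside how near either level comes to the truth. Worked on this pair: a move of 1.0 kcal/mol, beyond the allowance of 0.8 kcal/mol; and an order that cannot be called at B3LYP-D3(BJ)/def2-SVP is called at ωB97M-V/def2-TZVP: the lower barrier is the cyanomethyl member's.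

How often such an estimate holds was counted on some computed cases of the class; for further cases it may hold less often.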